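Student: How close can one get to the transition state of this rearrangement from the drawn structures alone, and what does the calculation say afterwards?

Let us begin with what the forecaster had before it. It saw the reactant `C=CO[C@H]1C=CCCC1` and the product `O=CC[C@@H]1C=CCCC1`, the list of bonds that change, the method and the medium, and the request for a chair transition state. It saw no energy, no distance and no bond order from the calculation. Here is the reaction with its labels: `C1C[C@@H:7]([O:2][CH:1]=[CH2:5])[CH:3]=[CH:4]C1>>C1C[CH:7]=[CH:3][C@@H:4]([CH2:5][CH:1]=[O:2])C1`.

Read the drawing with me. O2 links the ring carbon C7 to the vinyl carbon C1, and C1 carries a double bond to the terminal carbon C5. Inside the cyclohexene, C7 is joined to C3, and C3 has a double bond to C4. In the step C5-C4 forms and O2-C7 breaks. C1-O2 rises to a double bond, and so does C7-C3. C5-C1 drops to a single bond, and C3-C4 does the same. The six reacting atoms O2, C1, C5, C4, C3 and C7 make up a ring at the transition state, and its shape is a chair. The product is an aldehyde whose methylene group hangs on the cyclohexene at C4.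

Now the forecast. The forecaster reasoned that C3, C4 and C7 belong to the cyclohexene and that the chair would therefore be somewhat constrained. It thought that C1, C5 and C4 carry no substituent that could bring the barrier down. The forecaster judged the ether bond to be an ordinary secondary allylic one. It therefore expected a barrier only slightly above that of an open-chain allyl vinyl ether without substituents.

On the geometry, the forecaster expected the breaking at oxygen to run somewhat ahead of the bond making at carbon, because it thought that the oxygen lone pair would support the partly broken bond. From that it guessed one distance for the stretched bond at oxygen and a longer one for the closing carbon-carbon contact. On the position of the saddle point, the forecaster argued that a strongly exothermic reaction should not have a late transition state. It also reasoned that the stretching of the carbon-oxygen bond would keep it from being very early. Its guess was a central transition state.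

Then comes the calculation, geometry first. The saddle point shows C5-C4 at 2.44 Å and O2-C7 at 2.02 Å at the transition state. For scale, the path starts from an O2-C7 distance of 1.44 Å at the reactant end of the path and finishes with a C5-C4 distance of 1.56 Å at the product end of the path. A word on conventions before we ask how far each bond has come: the charges are IAO charges and the bond orders are of Wiberg's kind, in the IAO basis, at B3LYP-D3(BJ)/def2-SVP. The calculation gives O2-C7 with a bond order of 0.36 at the transition state and C5-C4 with a bond order of 0.28. In terms of progress, O2-C7 stands at 61% of its change in bond order, while C5-C4 stands at 29% of its change in bond order. As for the sequence, along the path O2-C7 changes before C5-C4, and the path has a single stage. Over both bonds, on average the two forming and breaking bonds stand at 45% of their change in bond order at the transition state.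

The oxygen is worth a look as well. The calculation gives O2 with a charge of -0.34 e at the reactant end of the path, and then O2 with a charge of -0.45 e at the transition state.

Now the energies need their convention: barriers are counted from the reactant at its lowest located minimum; unless something else is named they are given in electronic energy, in the gas phase, at ωB97M-V/def2-TZVP//B3LYP-D3(BJ)/def2-SVP. The calculation gives a 36.4 kcal/mol barrier in electronic energy above the reactant at its lowest located minimum at ωB97M-V/def2-TZVP//B3LYP-D3(BJ)/def2-SVP in the gas phase. For the step as a whole it gives a reaction energy of -15.3 kcal/mol in electronic energy between the separate, relaxed molecules of the two sides at ωB97M-V/def2-TZVP//B3LYP-D3(BJ)/def2-SVP in the gas phase.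

That leaves the guesses, one at a time. On the bond at oxygen: the blind forecast of 1.95 Å for O2-C7 at the transition state came out 0.07 Å too short, which counts as a hit. On the carbon-carbon contact: the forecast of 2.25 Å for C5-C4 came out 0.19 Å too short. On where the saddle point lies along the path: the blind forecast that the transition state would be central holds: the saddle point is central. On the height of the climb: the blind forecast of 28.0 kcal/mol for the barrier in electronic energy above the reactant at its lowest located minimum at ωB97M-V/def2-TZVP//B3LYP-D3(BJ)/def2-SVP in the gas phase came out 8.4 kcal/mol too low.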